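In `C[BH-:8](C)[N+:5](c1ccccc1)=[CH2:7]>>C[B:8](C)[N:5](c1ccccc1)[CH3:7]`, H8-C7 forms and B8-H8 breaks: these are the two bonds that have to be made and broken. On the left, B8 carries two methyl groups and H8 and bears a formal negative charge, while N5 bears a formal positive charge and carries the phenyl ring, B8 and a double bond to the methylene end C7. On the right, both formal charges are gone. B8 keeps its two methyl groups, and C7 with H8 has become a methyl group on N5. C7-N5 drops to a single bond. B8 and C7 are both attached to N5, so H8 passes between two neighbours of the same nitrogen.

As drawn, from left to right, this step is a hydride shift from boron to carbon in the Lewis adduct of a borane and an imine. The step starts from the Lewis adduct of the borane and the imine, and the B-N bond stays; this calculation treats that adduct alone, in the gas phase.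

The saddle point and the minima on both sides were optimised at B3LYP-D3(BJ)/def2-SVP in gas phase, and each of the other levels below is a single point on those geometries. The drawing leaves the energies open. How high is the barrier to carrying H8 from B8 to C7 at each level? What energy separates the two sides? How far does each single point lie from the level of the geometries?

The level is B3LYP-D3(BJ)/def2-SVP in the gas phase and the energies are given in electronic energy, unless something else is named; a barrier is counted from the reactant at its lowest located minimum. For the passage of H8 from B8 to C7, the geometry's own level yields a 25.3 kcal/mol barrier in electronic energy above the reactant at its lowest located minimum at B3LYP-D3(BJ)/def2-SVP in the gas phase. The first single point gives a 25.8 kcal/mol barrier in electronic energy above the reactant at its lowest located minimum at B3LYP-D3(BJ)/6-31G(d)//B3LYP-D3(BJ)/def2-SVP in the gas phase. Next comes a 24.2 kcal/mol barrier in electronic energy above the reactant at its lowest located minimum at PBE0-D3(BJ)/def2-SVP//B3LYP-D3(BJ)/def2-SVP in the gas phase. The remaining two single points give a 25.8 kcal/mol barrier in electronic energy above the reactant at its lowest located minimum at ωB97X-D/def2-SVP//B3LYP-D3(BJ)/def2-SVP in the gas phase and a 26.0 kcal/mol barrier in electronic energy above the reactant at its lowest located minimum at ωB97X-D/6-311+G(d,p)//B3LYP-D3(BJ)/def2-SVP in the gas phase.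

Now the two ends of the step. Between them the calculation has a -37.1 kcal/mol reaction energy in electronic energy between the separate, relaxed molecules of the two sides at B3LYP-D3(BJ)/def2-SVP in the gas phase. The first single point gives a -36.2 kcal/mol reaction energy in electronic energy between the separate, relaxed molecules of the two sides at B3LYP-D3(BJ)/6-31G(d)//B3LYP-D3(BJ)/def2-SVP in the gas phase. Next comes a -38.9 kcal/mol reaction energy in electronic energy between the separate, relaxed molecules of the two sides at PBE0-D3(BJ)/def2-SVP//B3LYP-D3(BJ)/def2-SVP in the gas phase. The remaining two single points give a -40.4 kcal/mol reaction energy in electronic energy between the separate, relaxed molecules of the two sides at ωB97X-D/def2-SVP//B3LYP-D3(BJ)/def2-SVP in the gas phase and a -39.3 kcal/mol reaction energy in electronic energy between the separate, relaxed molecules of the two sides at ωB97X-D/6-311+G(d,p)//B3LYP-D3(BJ)/def2-SVP in the gas phase.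

That leaves the shifts of the barrier, level by level and in the same order. Set against B3LYP-D3(BJ)/def2-SVP, B3LYP-D3(BJ)/6-31G(d)//B3LYP-D3(BJ)/def2-SVP moves the barrier, counted from the reactant at its lowest located minimum, by 0.5 kcal/mol, which counts as about the same, both in electronic energy in the gas phase. Turning to the next level, set against B3LYP-D3(BJ)/def2-SVP, PBE0-D3(BJ)/def2-SVP//B3LYP-D3(BJ)/def2-SVP lowers the barrier, counted from the reactant at its lowest located minimum, by 1.1 kcal/mol, both in electronic energy in the gas phase. In the same way, set against B3LYP-D3(BJ)/def2-SVP, ωB97X-D/def2-SVP//B3LYP-D3(BJ)/def2-SVP moves the barrier, counted from the reactant at its lowest located minimum, by 0.5 kcal/mol, which counts as about the same, both in electronic energy in the gas phase. Last, set against B3LYP-D3(BJ)/def2-SVP, ωB97X-D/6-311+G(d,p)//B3LYP-D3(BJ)/def2-SVP moves the barrier, counted from the reactant at its lowest located minimum, by 0.7 kcal/mol, which counts as about the same, both in electronic energy in the gas phase.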